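Student: Could you walk me through this step, from the bridged molecule to its products?

Tutor: Let us begin with the drawing: `O=[C:6]1[C@H:3]2[CH:4]=[C:10](C(F)(F)F)[C@@H:1]([O:8]1)[CH:2]=[C:5]2C(F)F>>O=[C:6]=[O:8].FC(F)[c:5]1[cH:3][cH:4][c:10](C(F)(F)F)[cH:1][cH:2]1`. The reactant is bicyclic, with two bridgehead carbons, C1 and C3, each carrying one hydrogen. Three bridges join them. One bridge is made of C6 and O8: C6 is a carbonyl carbon bonded to C3, and O8 is the ring oxygen that links C6 to C1. The second bridge is C4 and C10, joined by a double bond, and C10 carries the trifluoromethyl group right next to C1. The third bridge is C2 and C5, also joined by a double bond, and C5 carries the difluoromethyl group right next to C3.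

As drawn, from left to right, this step is a retro-Diels-Alder loss of carbon dioxide from the bicyclic adduct of a 2-pyrone and an alkyne.

Two bonds must break, C3-C6 and C1-O8, and the bridge of C6 and O8 leaves as carbon dioxide. O8-C6 rises to a double bond in that molecule, beside the carbonyl that C6 already has. The six carbons C1, C2, C5, C3, C4 and C10 stay behind as one ring, drawn as a benzene ring. C5 and C10 stand opposite each other in that ring, each with its fluorinated group.

Two notes on the numbers that come next. The bond orders are of Wiberg's kind, in the IAO basis. What follows is electronic energy at B3LYP-D3(BJ)/def2-SVP in the gas phase wherever nothing else is named, with each barrier counted from the minimum at the reactant end of the path.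

Now look at C3-C6 and C1-O8: 23% into the stretch of the path in which the bonds change, the electronic energy at B3LYP-D3(BJ)/def2-SVP in the gas phase stands at 13.3 kcal/mol above the minimum at the reactant end of the path; C3-C6 is 1.68 Å long (bond order 0.75), C1-O8 is 1.80 Å long (0.62).

Where does the transition state lie? The transition state lies at 36% of the stretch of the path in which the bonds change. Judged by how far the bond changes have come, the transition state is early.

How high does it stand? The calculation gives a barrier in electronic energy above the minimum at the reactant end of the path at B3LYP-D3(BJ)/def2-SVP in the gas phase that comes to 15.5 kcal/mol. Right beside it stands a barrier in electronic energy above the minimum at the reactant end of the path at ωB97M-V/def2-TZVP//B3LYP-D3(BJ)/def2-SVP in the gas phase that comes to 20.3 kcal/mol. The path has a single stage.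

Back to C3-C6 and C1-O8 once more: 50% into the stretch of the path in which the bonds change, the electronic energy at B3LYP-D3(BJ)/def2-SVP in the gas phase stands at 12.0 kcal/mol above the minimum at the reactant end of the path; C3-C6 is 1.90 Å long (bond order 0.44), C1-O8 is 2.03 Å long (0.26).

The point at 50% of that stretch is not the path's end: its energy stands 64.9 kcal/mol above the minimum at the product end of the path. The calculation arrives at a reaction energy in electronic energy between the minima at the two ends of the path at B3LYP-D3(BJ)/def2-SVP in the gas phase that comes to -52.9 kcal/mol.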